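What barrier and what lengths of the forming bonds belong to the step `c1c(Sc2c(Cl)cc(/[CH:6]=[CH:8]/C(N3CCC(CC3)C(O)=O)=O)c(c2)Cl)c(ccc1)OC.[cH:3]1[cH:4][cH:9]o[cH:2]1>>OC(=O)C1CCN(CC1)C(=O)[C@@H:8]1[C@@H:9]2O[C@@H:2]([CH:3]=[CH:4]2)[C@H:6]1c1cc(c(Sc2c(cccc2)OC)cc1Cl)Cl`?

In the drawn substrate, C6 and C8 are the two carbons of an alkene. C6 carries a benzene ring with two chlorines, and a sulfur atom links that ring to a methoxyphenyl ring. C8 carries the carbonyl group of an amide, whose nitrogen sits in a saturated ring bearing a carboxylic acid group. The furan is a five-membered ring of four carbons and one oxygen. Its oxygen is bonded to C2 and C9, and C3 and C4 lie between those two carbons. In the product, C6-C2 and C8-C9 form. C6-C8 becomes a single bond, C2-C3 and C4-C9 drop to single bonds, and C3-C4 rises to a double bond. The oxygen stays on C2 and C9 as a bridge across the new carbon ring.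

As drawn, the step is a Diels-Alder reaction.

The forecaster was given the structures, the changing bonds, the method and what was asked, and no number. The forecaster reasoned that the furan would lose the stabilisation of its ring at the transition state. It thought the amide a weak acceptor because nitrogen donation should reduce the pull of the carbonyl group on the alkene. It expected the alkene to lose part of its conjugation with the aryl ring as C6 turned pyramidal. It argued that a substituent on each alkene carbon and the chlorine next to C6 should add to the cost. Against these costs, the forecaster reasoned that the chlorines should make the ring somewhat electron-poor. The forecaster inferred its value for the barrier from these points.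

The forecaster reasoned that the carbonyl group should make C6, the carbon beta to it, the more electrophilic end. It expected that pull to favour C6-C2 over C8-C9. It thought the aryl group could stabilise developing character at C6 but should hold C6-C2 back as well. The forecaster concluded that C6-C2 should be shorter than C8-C9.

Geometries and energies were obtained with OrbMol v2, a neural network potential. The potential imitates ωB97M-V with def2-TZVPD. Geometries and energies both include a correction from a small network trained on like steps at the potential's target DFT level.

The measure is gas-phase electronic energy, from the two partners' complex.

The step comes with a reaction energy of -1.6 kcal/mol between the minima at either end. For its height, the calculation returns a barrier that comes to 28.5 kcal/mol. The blind guess of 27.0 kcal/mol for the barrier proved 1.5 kcal/mol too low. The barrier counts from a single arrangement and conformer of the partners, and a lower one may exist.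

Now the bonds themselves. GFN2-xTB gave both the charges and the Wiberg bond orders. Across the two forming links the calculation finds C6-C2 with a bond order of 0.36 at the transition state and C8-C9 with a bond order of 0.37. The alkene carbons are joined by C6-C8 with a bond order of 1.40. The furan part shows C2-C3 with a bond order of 1.29, C3-C4 with a bond order of 1.56 and C4-C9 with a bond order of 1.30. On the side of the charges, the substrate has taken up electron density at the saddle point, and the furan has given up electron density at the saddle point.

Last come the lengths. As a yardstick, the new bonds measure C6-C2 at 1.57 Å at the path's product end and C8-C9 at 1.57 Å in the path's last minimum. The optimised saddle structure has C6-C2 of length 2.10 Å in the transition structure. The forecast of 2.13 Å for C6-C2 proved 0.03 Å too long. Its counterpart on the other side of the ring comes to C8-C9 at 2.11 Å at the transition state. The forecast of 2.22 Å for C8-C9 proved 0.11 Å too long. The carbonyl group on the alkene lies away from the diene (exo), and the other approach is not told here.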